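`[BH3-:3][NH3+:4].COC[C:9](c1ccoc1)=[O:6]`

The ketone carbon C9 of `COC[C:9](=[O:6])c1ccoc1` carries two groups besides its oxygen O6: a methoxymethyl group and a furan ring, attached through a ring carbon that is not bonded to the ring oxygen. The furan is a five-membered ring with one oxygen. The other reactant, `[BH3-][NH3+]`, has two heavy atoms, with a formal negative charge on boron and a formal positive charge on nitrogen, and each of these atoms bears three hydrogens. The reaction as drawn is `[BH3-:3][NH3+:4].COC[C:9](c1ccoc1)=[O:6]>>[BH2:3][NH2:4].COC[C@H:9](c1ccoc1)[OH:6]`. As drawn, from left to right, this step is a transfer of two hydrogens from an amine borane to a carbonyl group.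

Two hydrogens take part in the transfer. H3 sits on boron B3 and H4 on nitrogen N4, so they leave from neighbouring atoms of one molecule. Their destinations are neighbours as well: C9 and O6 are the two ends of the carbonyl double bond. Two bonds form and two break. On the boron side, B3-H3 breaks and H3-C9 forms, so the hydrogen from boron ends up on carbon. On the nitrogen side, H4-N4 breaks and H4-O6 forms, so the hydrogen from nitrogen ends up on oxygen. C9-O6 drops to a single bond. What is new in `COC[C@@H:9]([OH:6])c1ccoc1` is a hydroxyl group, O6 carrying the former H4, and a C9 that bears H3, O6, the methoxymethyl group and the furan ring, four different groups, with one configuration drawn. In the other product, `[BH2:3][NH2:4]`, B3 and N4 bear two hydrogens each, and both atoms are drawn uncharged.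

Barriers from the separated molecules, in electronic energy, in the gas phase, on geometries optimised at B3LYP-D3(BJ)/def2-SVP. This step's barrier reads 6.3 kcal/mol at M06-2X/def2-TZVP and 8.1 kcal/mol at ωB97M-V/def2-TZVP, a move by +1.8 kcal/mol. Eight of ten of the 43 steps of its class computed alike show a move between +1.7 kcal/mol and +2.3 kcal/mol, with a median of +2.1 kcal/mol: this step lies inside that span. A next step of this class computed alike: its barrier at M06-2X/def2-TZVP plus the class's median, give or take 0.4 kcal/mol, is what to expect at ωB97M-V/def2-TZVP: it held in eight of ten or more of these steps. For this step the sum is 8.4 kcal/mol and the barrier at ωB97M-V/def2-TZVP 8.1 kcal/mol: 0.3 kcal/mol apart, within the allowance; taken as it is, the barrier at M06-2X/def2-TZVP misses that at ωB97M-V/def2-TZVP by 1.8 kcal/mol; this step is one of the 43 steps counted.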